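The bonds to be made and broken can be read straight off the reaction as drawn, `Fc1ccc([C:7]#[N+:3][CH2-:2])cc1.FC(F)(F)[C:1]#[CH:8]>>Fc1ccc([C:7]2=[N:3][CH2:2][CH:8]=[C:1]2C(F)(F)F)cc1`: C7-C1 forms, C2-C8 forms, and C1-C8 drops from a triple to a double bond. Nothing leaves. Every atom of the two starting molecules turns up in the product, so this is a plain addition.

Take the partner with the fluorinated benzene ring. Its chain runs from that ring through C7 to N3 and on to C2. C7 is tied to the ring and drawn with a triple bond to N3, N3 carries a formal plus charge, and C2 is a methylene end with a formal minus charge. That gives a three-atom chain with a carbon at each end, and those two carbons are the ones that take on new partners.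

The other partner is a terminal alkyne. C8 is the end carbon with its one hydrogen, and C1 is the inner carbon, which carries the trifluoromethyl group. The labels tell which way round the alkyne goes: C1 ends up on C7, and C8 ends up on C2. So in the product the trifluoromethyl group and the fluorinated benzene ring stand on neighbouring ring atoms.

Now count the new ring in the product: C7, N3, C2, C8, C1 and back to C7, five atoms, one of them nitrogen. C7 is double-bonded to N3, C2 is a ring methylene with single bonds to N3 and C8, and C8 and C1 share the other double bond of the ring. No hydrogen moves: C2 keeps its two and C8 keeps its one.

What does it cost to bring these two partners into this ring?

No structure was relaxed in a solvent: each number there rests on single points at the gas-phase geometries and is set against the gas phase; energies are electronic, at B3LYP-D3(BJ)/def2-SVP, the barrier counted from the complex of the two partners; 0.5 kcal/mol or less counts as about the same. For this step the calculation gives a barrier of 3.3 kcal/mol in the gas phase. For acetonitrile, the conductor-like model lowers the barrier by 0.1 kcal/mol; SMD lowers it by 0.1 kcal/mol: both count as about the same as in the gas phase. For toluene, the conductor-like model lowers the barrier by 0.1 kcal/mol; SMD leaves it unchanged to the tenth of a kcal/mol: both count as about the same as in the gas phase. In the conductor-like model the barrier comes out about the same in acetonitrile and in toluene: 0.0 kcal/mol apart. The charges are IAO charges. The labelled atoms are C7, N3 and C2 of the chain and C1 and C8 of the alkyne, and at them C7-C1 forms, C2-C8 forms and C1-C8 drops from a triple to a double bond. Signs aside, the labelled atoms bear about as much charge at the transition state as at the reactant end of the path. Take 100 steps computed alike whose labelled atoms bear about as much charge, signs aside, at the transition state: acetonitrile in the conductor-like model lowers the barrier in 51 of them, leaves it about the same in 33 and raises it in 16; this step is among the 33 with about the same barrier; in SMD acetonitrile leaves this step's barrier about the same.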